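Note to self, the step as drawn: `CC(=O)/[CH:7]=[N+:8](\C)[CH2-:5].CO[CH:1]=[CH2:9]>>CO[C@@H:1]1[C@H:7](C(C)=O)[N:8](C)[CH2:5][CH2:9]1`. In `CC(=O)/[CH:7]=[N+:8](\C)[CH2-:5]` an acetyl group and one hydrogen sit on C7, and next to C7 stands N8, which bears a methyl group and the formal positive charge. On the other side of N8 is C5, a methylene end with the formal negative charge. The partner, `CO[CH:1]=[CH2:9]`, is methyl vinyl ether: a methoxy group sits on C1, and C9 is a bare methylene end. The step drawn here, read from left to right, is a 1,3-dipolar cycloaddition of an azomethine ylide to an alkene. Two bonds form: C7-C1 joins the acetyl-bearing carbon to the methoxy-bearing carbon, and C5-C9 joins the two methylene ends. C1-C9 and C7-N8 each drop to a single bond. The product `CO[C@H:1]1[CH2:9][CH2:5][N:8](C)[C@H:7]1C(C)=O` has a new saturated five-membered ring containing one nitrogen. In it, N8 is a neutral ring amine nitrogen carrying its methyl group, and the acetyl and methoxy groups stand on adjacent stereocentres, C7 and C1, each with one hydrogen. The transition state in question is endo, with the acetyl carbonyl group s-cis to the reacting C7-N8 double bond. In this class two molecules meet at the saddle point; its barriers here are measured from the separated molecules, at B3LYP-D3(BJ)/def2-SVP, on that level's own geometries and harmonic frequencies, each gas ideal at 1 atm, 298.15 K. To the electronic barrier are added the changes in zero-point energy and thermal enthalpy and the entropy term, which is minus the temperature times the change in entropy. In electronic energy the barrier is 2.4 kcal/mol, in free energy 16.0 kcal/mol: this step's correction comes to +13.6 kcal/mol. By itself the entropy term is +12.9 kcal/mol: two molecules that moved freely are one unit at the saddle point, and that motion is now vibration. In the 62 steps counted for this class the median correction is +14.4 kcal/mol, four in five from +13.5 kcal/mol to +15.2 kcal/mol; this step's correction lies inside that range. On a further step of the class add 14.4 kcal/mol to the electronic barrier and keep a margin of 0.9 kcal/mol: that held in at least four of five counted steps. Tried on this step: 2.4 kcal/mol and 14.4 kcal/mol add up to 16.8 kcal/mol; the calculation gives 16.0 kcal/mol: 0.8 kcal/mol off, inside the margin.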